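The bonds to be made in `[CH2:9]=[S+:6][O-:7].CO[CH:2]=[CH2:5]>>CO[C@@H:2]1[O:7][S:6][CH2:9][CH2:5]1` are C9-C5 and O7-C2. As drawn, from left to right, this step is a 1,3-dipolar cycloaddition of a sulfine (a thiocarbonyl oxide) to an alkene. C9-S6 drops to a single bond, and C5-C2 drops to a single bond as well. The sulfine `[CH2:9]=[S+:6][O-:7]` is drawn with a formal positive charge on S6 and a formal negative charge on O7, with S6 joined to the methylene carbon C9 by a double bond and to O7 by a single bond. The alkene `[CH2:5]=[CH:2]OC` is methyl vinyl ether: C2 bears the methoxy group and one hydrogen, and C5 is a terminal methylene. The product `CO[C@H:2]1[CH2:5][CH2:9][S:6][O:7]1` is a saturated five-membered ring of C2, O7, S6, C9 and C5, with both formal charges gone. In it C2 carries two oxygen atoms, O7 of the ring and that of the methoxy group, and one hydrogen, and it is drawn as a stereocentre of defined configuration. C9 and C5 stand as adjacent methylene groups, and S6 is a neutral sulfur with two single bonds, to O7 and to C9. The comparison is of electronic energies in the gas phase; only the level of the energy changes: the geometries are those of B3LYP-D3(BJ)/def2-SVP; each reaction energy is taken between the separate, relaxed molecules of the two sides. This step's reaction energy reads -50.5 kcal/mol at B3LYP-D3(BJ)/def2-SVP and -41.0 kcal/mol at ωB97M-V/def2-TZVP: a shift of +9.5 kcal/mol. For this class (512 counted steps), the shift has its median at +8.1 kcal/mol; +6.5 kcal/mol to +9.6 kcal/mol holds eight of ten; this step is among those counted and lies inside that span. For a further step in this class, its reaction energy at B3LYP-D3(BJ)/def2-SVP plus 8.1 kcal/mol stands for the one at ωB97M-V/def2-TZVP, usually to within 1.6 kcal/mol, that span's farthest reach from its median; what the margin covers is the shift's spread among the counted steps, not the error of either level. Applied to this step, the rule turns -50.5 kcal/mol into -42.4 kcal/mol (plus 8.1 kcal/mol), against -41.0 kcal/mol at ωB97M-V/def2-TZVP; 1.4 kcal/mol apart, inside the margin.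

How often such an estimate holds was counted on some computed cases of the class; for further cases it may hold less often.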